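Two molecules stand at the start. One is `CCC(=O)[N-:4][N+:6](C)=[CH2:7]`. Its chain runs from a propanoyl group to N4, which bears the formal negative charge, and on to N6, which bears the formal positive charge and a methyl group. N6 is joined by a double bond to the methylene carbon C7, and C7 carries only its two hydrogens.

The other is `N#CC[C:8]#[CH:1]`. Its triple bond joins C1, which carries a single hydrogen, to C8, which carries a cyanomethyl group. A methylene carbon stands between C8 and the cyano group.

Which atoms can meet? The chain ends in C7 and N4, the alkyne ends in C1 and C8, and there are two ways of pairing them. Each pairing gives a five-membered ring of two nitrogens and three carbons, and the two rings differ in where the cyanomethyl group stands.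

The substituted carbon at carbon path is drawn as `CCC(=O)[N-:4][N+:6](C)=[CH2:7].N#CC[C:8]#[CH:1]>>CCC(=O)[N:4]1[N:6](C)[CH2:7][C:8](CC#N)=[CH:1]1`. Here C7-C8 forms and N4-C1 forms, and the cyanomethyl group ends up on the ring carbon bonded to C7. The substituted carbon at nitrogen path is drawn as `CCC(=O)[N-:4][N+:6](C)=[CH2:7].N#CC[C:8]#[CH:1]>>CCC(=O)[N:4]1[N:6](C)[CH2:7][CH:1]=[C:8]1CC#N`. Here C7-C1 forms and N4-C8 forms, and the cyanomethyl group ends up on the ring carbon bonded to N4. On both paths C7-N6 drops to a single bond, and the triple bond between C1 and C8 gives way to a ring double bond.

What would the structures alone suggest? The forecaster reasoned that the propanoyl group on N4 would delocalize the negative charge of that end, and so mistook C7 for the nucleophilic end with the larger coefficient, which in an azomethine imine like this one is the terminal nitrogen, N4. The forecaster reasoned that the cyano group would polarize the alkyne and give C1 the larger coefficient of the accepting orbital. The forecaster judged that C8 would be the end that is harder to approach. The forecaster expected that the substituted carbon at nitrogen path would have the lower barrier because it would pair C7 with C1.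

Now the barriers. Unless the sentence names something else, read every energy as electronic energy at ωB97M-V/def2-TZVP on geometries from B3LYP-D3(BJ)/def2-SVP in the gas phase and every barrier as measured from the separated molecules. The blind forecast that the substituted carbon at nitrogen path would have the lower barrier does not hold: the barrier in electronic energy above the separated molecules at ωB97M-V/def2-TZVP//B3LYP-D3(BJ)/def2-SVP in the gas phase on the substituted carbon at carbon path, 11.8 kcal/mol, and that on the substituted carbon at nitrogen path, 10.9 kcal/mol, are about the same.

How far have the new bonds come at each saddle point? The bond orders are of Wiberg's kind, in the IAO basis, at B3LYP-D3(BJ)/def2-SVP. Take the pairing of C7 with C8: C7-C8 has covered 27% of the way to its product bond order at the transition state of the substituted carbon at carbon path, and N4-C1 has covered 24% of the way to its product bond order. C7-C8 and N4-C1 are about equally far along at the transition state of the substituted carbon at carbon path.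

Take next the pairing of C7 with C1: C7-C1 has covered 28% of the way to its product bond order at the transition state of the substituted carbon at nitrogen path, and N4-C8 has covered 21% of the way to its product bond order.

How do the two saddle points stand side by side? The mean share of their change in bond order that the two forming bonds have made at the transition state of the substituted carbon at carbon path, 25%, and that at the transition state of the substituted carbon at nitrogen path, 24%, are about the same. As for where they stand on the way from reactants to products, the transition state is early in both paths. The balance between the two forming bonds is the next question: the synchronicity at the transition state of the substituted carbon at nitrogen path, 0.85, is smaller than that at the transition state of the substituted carbon at carbon path, 0.95.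

What of the gap between the barriers? The barrier in electronic energy above the separated molecules at ωB97M-V/def2-TZVP//B3LYP-D3(BJ)/def2-SVP in the gas phase of the substituted carbon at nitrogen path and that of the substituted carbon at carbon path lie 0.9 kcal/mol apart, which counts as about the same. The substituted carbon at nitrogen path and the substituted carbon at carbon path lie too close to name a winner.

Now the two ring products, `CCC(=O)N1C=C(CC#N)CN1C` and `CCC(=O)N1C(CC#N)=CCN1C`. The reaction energy in electronic energy between the separate, relaxed molecules of the two sides at ωB97M-V/def2-TZVP//B3LYP-D3(BJ)/def2-SVP in the gas phase on the substituted carbon at nitrogen path, -68.0 kcal/mol, is lower than that on the substituted carbon at carbon path, -66.6 kcal/mol.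

A second pair of barriers comes from the level of the geometries: the barrier in electronic energy above the separated molecules at B3LYP-D3(BJ)/def2-SVP in the gas phase on the substituted carbon at carbon path, 6.8 kcal/mol, and that on the substituted carbon at nitrogen path, 6.2 kcal/mol, are about the same.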